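How does this nitrile sulfide build a ring with the alkene, and how high is the barrier on the way?

Let us take it slowly and start at the reactant end of the path, with the two molecules as they are drawn. The whole change reads `FC(F)(F)[C:7]#[N+:1][S-:4].C[C:3](C)=[CH:2]CC#N>>C[C:3]1(C)[C:7](C(F)(F)F)=[N:1][S:4][C@H:2]1CC#N`. As drawn, from left to right, this step is a 1,3-dipolar cycloaddition of a nitrile sulfide to an alkene.

On the left, `FC(F)(F)[C:7]#[N+:1][S-:4]` has the reacting row C7, N1, S4. C7 carries the trifluoromethyl group and is joined to N1 by a triple bond. N1 carries a formal plus charge, and S4 a formal minus charge. The second molecule, `C[C:3](C)=[CH:2]CC#N`, has its double bond between C3 and C2. C3 carries two methyl groups. C2 carries one hydrogen and a methylene group, and that methylene group bears the cyano group.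

Now compare the two sides of the reaction. In the product, `C[C:3]1(C)[C:7](C(F)(F)F)=[N:1][S:4][C@H:2]1CC#N`, C3 is bonded to C7 and C2 is bonded to S4. Those are the two bonds that form: C7-C3 and S4-C2. C3-C2 drops to a single bond. C7-N1 is drawn triple on the left and double on the right. The ring of the product has five atoms. Reading around it from C3, you meet C7, N1, S4 and C2, and then C3 again. The trifluoromethyl group stays on C7, both methyl groups stay on C3, and the side chain with the cyano group stays on C2.

Two conventions come next. The bond orders are of Wiberg's kind, in the IAO basis. Barriers are counted from the complex of the two partners; unless something else is named they are given in electronic energy, in the gas phase, at B3LYP-D3(BJ)/def2-SVP.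

Keep your eye on the atom pairs C7 and C3, and S4 and C2. 1% into the stretch of the path in which the bonds change, the electronic energy at B3LYP-D3(BJ)/def2-SVP in the gas phase stands at 6.4 kcal/mol above the complex of the two partners; C7-C3 is 2.67 Å long (bond order 0.05), S4-C2 is 3.04 Å long (0.05).

The path has a single stage. Where does the transition state lie? The transition state comes at 31% of the stretch of the path in which the bonds change. Judged by how far the bond changes have come at the transition state, 26% on average (under 40% early, over 60% late), the transition state is early; the per cent of the stretch says where it lies on the way, which is another measure.

How high is the barrier? The climb comes out as a 10.5 kcal/mol barrier in electronic energy above the complex of the two partners at B3LYP-D3(BJ)/def2-SVP in the gas phase. Beside it stands a 12.9 kcal/mol barrier in electronic energy above the complex of the two partners at ωB97M-V/def2-TZVP//B3LYP-D3(BJ)/def2-SVP in the gas phase.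

Now return to C7-C3 and S4-C2 on the product side of the transition state. 99% into the stretch of the path in which the bonds change, the electronic energy at B3LYP-D3(BJ)/def2-SVP in the gas phase stands at 30.0 kcal/mol below the complex of the two partners; C7-C3 is 1.58 Å long (bond order 0.94), S4-C2 is 2.14 Å long (0.87). At 99% of that stretch the path is not yet at its end: the energy there lies 13.7 kcal/mol above the minimum at the product end of the path. The calculation gives a -43.7 kcal/mol reaction energy in electronic energy between the minima at the two ends of the path at B3LYP-D3(BJ)/def2-SVP in the gas phase. With the geometries unchanged, a better level, ωB97M-V/def2-TZVP, gives this step a reaction energy of -55.7 kcal/mol.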